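As drawn, `C[C:1]#[CH:4].c1coc([S:3][OH:2])c1>>C[C:1](=[CH2:4])[S@:3](c1ccco1)=[O:2]` has a methyl group on C1 and a lone hydrogen on C4, the two carbons of the triple bond of propyne, a terminal alkyne. The second molecule is a sulfenic acid: its sulfur, S3, stands on the furan ring at the carbon next to the ring oxygen, and it is singly bonded to the hydroxyl oxygen O2, which carries H2. Three atoms of the acid and the two alkyne carbons take part in the change. H2 passes from oxygen to the terminal carbon of the alkyne: O2-H2 breaks and C4-H2 forms. In the same step S3 joins the methyl-bearing carbon, and the new bond C1-S3 forms. The product is a sulfoxide in which C1 now bears sulfur, C4 bears two hydrogens, C4-C1 is a double bond in place of the triple bond, and S3-O2 rises to a double bond, with the sulfur now holding a terminal oxygen.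

This reaction's class has a card (a summary in numbers, counted over reactions of one class), which rests on 37 reactions of our own computing; each is, as drawn, a syn addition of a sulfenic acid to an alkyne over five centres, giving the vinyl sulfoxide; without exception they pair ethyne with a sulfenic acid, or a terminal alkyne with methanesulfenic acid or another sulfenic acid; in all they have 10 to 16 non-hydrogen atoms. Among the card's reactions the group on the triple bond and the group on the sulfur of a sulfenic acid change. At ωB97M-V/def2-TZVP//B3LYP-D3(BJ)/def2-SVP in the gas phase, all energies are electronic; a barrier counts from the separated molecules. Half of the card's barriers lie under 13.1 kcal/mol, half over it; the middle eight tenths reach from 11.6 kcal/mol to 16.1 kcal/mol. Estimating each member by the median of all the others gives a mean absolute error of 1.6 kcal/mol, and 73% of the members come out within two kcal/mol. Left out in its turn, this reaction is given 13.0 kcal/mol. This reaction's calculated barrier is 17.7 kcal/mol. This reaction's barrier falls over the upper end of the span of eight of ten of the card's barriers. Estimate and calculation lie 4.7 kcal/mol apart, the estimate too low; on the mean the card errs by 1.6 kcal/mol, so this miss is the larger. At the saddle point, C4-H2: between 1.38 Å and 1.49 Å in eight of ten of the card's reactions, 1.44 Å by the card's estimate, 1.38 Å in the calculation; C1-S3: between 2.36 Å and 2.46 Å in eight of ten of the card's reactions, 2.39 Å by the card's estimate, 2.45 Å in the calculation; O2-H2: between 1.13 Å and 1.21 Å in eight of ten of the card's reactions, 1.17 Å by the card's estimate, 1.21 Å in the calculation.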